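The bonds to make in `C[C:9](C)=[S+:3][O-:7].FC(F)[C:5]1=[CH:8]CCC1>>C[C:9]1(C)[S:3][O:7][C@@:5]2(C(F)F)CCC[C@@H:8]12` are C9-C8 and O7-C5. As drawn, from left to right, this step is a 1,3-dipolar cycloaddition of a sulfine (a thiocarbonyl oxide) to an alkene. The ring that holds the reacting double bond sits under the dipole's middle atom, and the group on that ring's reacting carbon points away from that atom.

The sulfine `C[C:9](C)=[S+:3][O-:7]` is a small open-chain molecule. Its C9 carries two methyl groups and is double-bonded to S3. S3 bears a formal positive charge and is singly bonded to O7, which bears a formal negative charge. The alkene `FC(F)[C:5]1=[CH:8]CCC1` is a cyclopentene, a five-membered carbon ring with one double bond, between C5 and C8. C5 carries a difluoromethyl group and C8 carries one hydrogen; the other three ring atoms are methylene groups. The product `C[C:9]1(C)[S:3][O:7][C@@:5]2(C(F)F)CCC[C@@H:8]12` is a single neutral molecule with no formal charges. C9-S3 drops to a single bond. C8-C5 drops to a single bond as well. A new five-membered ring runs from C9 through S3, O7, C5 and C8 back to C9, and it shares C8-C5 with the carbon ring. C5 now bears O7, the difluoromethyl group and two ring carbons; C8 bears C9, one hydrogen and two ring carbons. Both are drawn as stereocentres with a defined configuration.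

Each reaction energy is taken between the separate, relaxed molecules of the two sides; only the level of the energy changes: the geometries are those of B3LYP-D3(BJ)/def2-SVP; electronic energies in the gas phase are used throughout. The reaction energy of this step is -43.3 kcal/mol at B3LYP-D3(BJ)/def2-SVP, -22.7 kcal/mol at B3LYP-D3(BJ)/def2-TZVP; the shift is +20.6 kcal/mol. Over 512 counted steps of this class, the median shift is +18.3 kcal/mol and eight of ten fall between +17.3 kcal/mol and +19.8 kcal/mol; not among those counted, this step lies over that span. With a further step of this class in hand, the reaction energy at B3LYP-D3(BJ)/def2-TZVP is estimated as the one at B3LYP-D3(BJ)/def2-SVP plus 18.3 kcal/mol; the margin is 1.5 kcal/mol (how far the span above reaches from its median); the margin is on the shift between the two levels alone, not on how accurate either level is. On this step: -43.3 kcal/mol plus 18.3 kcal/mol gives -25.0 kcal/mol; the value computed at B3LYP-D3(BJ)/def2-TZVP is -22.7 kcal/mol, 2.3 kcal/mol away, outside the margin. B3LYP-D3(BJ)/def2-TZVP puts this step's reaction energy too high: on the same geometries ωB97M-V/def2-TZVP gives -34.9 kcal/mol.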